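`C/[CH:6]=[N:1]\[C:3](C)(O)[NH:7]C`

C3 carries a methyl group, a hydroxyl group and the methylamino nitrogen N7, and a single bond ties it to N1. N1 has a double bond to C6, which bears a methyl group and one hydrogen. The step as drawn is `C/[CH:6]=[N:1]\[C:3](C)(O)[NH:7]C>>C[CH:6](/[N:1]=[C:3](\C)O)[NH:7]C`. N7 leaves C3 and ends up on C6. The N7-C6 bond forms and the C3-N7 bond breaks, while C6-N1 drops to a single bond and C3-N1 rises to a double bond. The hydroxyl group stays on C3 and N7 keeps its methyl group.

From these structures one would expect the lone pair on N7 to attack C6 and to push the double bond onto N1. The negative character on N1 would then be relieved as C3-N7 breaks and the new double bond to C3 forms. The forecaster reasoned that this attack starts the whole shift, so N7-C6 should be well formed before C3-N7 has stretched much. The forecaster pictured a single transition state with two recognizable stages of formation and then cleavage. The forecaster argued that four reacting atoms in a ring with no outside help would make for a demanding barrier. The forecaster judged reactant and product to be of similar type, and it concluded that the transition state should lie midway along the path.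

Now to the calculation and its terms. The level is B3LYP-D3(BJ)/def2-SVP in the gas phase and the energies are given in electronic energy, unless something else is named; a barrier is counted from the minimum at the reactant end of the path. By bond order is meant the Wiberg bond order in the IAO basis, by charge the IAO charge.

The atoms to watch on the path are N7, C6 and C3: at 4% of the stretch of the path in which the bonds change the electronic energy at B3LYP-D3(BJ)/def2-SVP in the gas phase is 29.3 kcal/mol above the minimum at the reactant end of the path, with N7-C6 at 2.30 Å (bond order 0.08), C3-N7 at 1.51 Å (0.93).

Where does the transition state lie? The transition state lies at 36% of the stretch of the path in which the bonds change. The blind forecast that the transition state would be central does not hold: judged by how far the bond changes have come, the transition state is early.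

How high is the climb? The calculation gives a barrier of 50.8 kcal/mol in electronic energy above the minimum at the reactant end of the path at B3LYP-D3(BJ)/def2-SVP in the gas phase. Beside it stands a barrier of 50.5 kcal/mol in electronic energy above the minimum at the reactant end of the path at ωB97M-V/def2-TZVP//B3LYP-D3(BJ)/def2-SVP in the gas phase. On the height of the climb, the blind forecast of 37.0 kcal/mol for the barrier in electronic energy above the minimum at the reactant end of the path at B3LYP-D3(BJ)/def2-SVP in the gas phase lies 13.8 kcal/mol under the calculated value.

Do the bonds change together or one after the other? N7-C6 is half changed at 34% of the stretch of the path in which the bonds change, and C3-N7 is half changed at 66% of that stretch. At the transition state, C3-N7 is less advanced than N7-C6. Turning to the sequence, the blind forecast that N7-C6 would change before C3-N7 along the path holds: along the path C3-N7 lags behind N7-C6. The forecast that the path would run in two stages does not hold: along the path the bonds change in one stage.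

N7-C6 and C3-N7 are the bonds to read again on the far side of the transition state: at 98% of the stretch of the path in which the bonds change the electronic energy at B3LYP-D3(BJ)/def2-SVP in the gas phase is 28.6 kcal/mol above the minimum at the reactant end of the path, with N7-C6 at 1.50 Å (bond order 0.96), C3-N7 at 2.23 Å (0.09).

The point at 98% of that stretch is not the path's end: its energy stands 36.6 kcal/mol above the minimum at the product end of the path. The step has a reaction energy of -8.0 kcal/mol in electronic energy between the minima at the two ends of the path at B3LYP-D3(BJ)/def2-SVP in the gas phase.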